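`C[C:2]1(C)[O:8][CH:6]=[C:9]1c1ccccc1>>C[C:2](C)=[C:9](c1ccccc1)[CH:6]=[O:8]`

`CCC(=O)[C:9]1=[CH:6][O:8][C:2]1(C)C>>CCC(=O)[C:9]([CH:6]=[O:8])=[C:2](C)C`

Taken from left to right as drawn, the one reaction is a four-electron ring opening of a 2H-oxete and so is the other.

Both members start from the same kind of ring on the left-hand side: four-membered, with three carbons and one oxygen. Read round that ring, C2 carries two methyl groups and is bonded to O8, O8 is bonded to C6, C6 carries one hydrogen and is double-bonded to C9, and C9 is bonded to C2. The bond changes are the same in the phenyl member and the propanoyl member. O8-C2 breaks and the ring is open. O8-C6 rises to a double bond, which gives a new carbonyl group at C6. C9-C2 rises to a double bond. C6-C9 drops to a single bond. The one group that changes from member to member is the substituent on C9: a phenyl ring in the phenyl member, and in the propanoyl member a propanoyl group, bonded through its carbonyl carbon. On both sides of each reaction this group stands directly on C9. That places it on the atom shared by C9-C2 and C6-C9, and next to C2, one end of O8-C2.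

Both reaction energies are defined alike: the difference between the reactant and the product, each at its lowest located minimum, with the left-hand side subtracted; structures are not part of the comparison: reactants and products are the gas-phase ones in both media; neither the kind of energy nor the level changes: each number is an electronic reaction energy at B3LYP-D3(BJ)/def2-SVP; lower means more negative or less positive, and a lower member is named only where the two differ by more than 1.0 kcal/mol.

Taken in the gas phase, the reaction energy is -19.2 kcal/mol in the phenyl member's case and -16.0 kcal/mol in the propanoyl member's; the phenyl member's reaction energy is the lower of the two, by 3.2 kcal/mol.

For the reaction energy in a conductor-like polarizable continuum model of toluene the calculation returns -19.3 kcal/mol for the phenyl member and -16.5 kcal/mol for the propanoyl member, so that the phenyl member lies 2.8 kcal/mol lower.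

Run the propanoyl member's reaction forwards and the phenyl member's backwards, on paper: the energy of that exchange is the propanoyl member's reaction energy less the phenyl member's.

From the gas phase to the conductor-like model of toluene, -0.1 kcal/mol is the shift of the phenyl member's reaction energy and -0.5 kcal/mol that of the propanoyl member's; the difference reads +3.2 kcal/mol in the gas phase and +2.8 kcal/mol in the conductor-like model of toluene and so changes by 0.4 kcal/mol.

For this class the count runs over 368 pairs, which draw on 264 reactions: by size, reaction energies shift by 0.5 kcal/mol in the median and differences change by 0.3 kcal/mol; eight in ten differences change by no more than 0.6 kcal/mol; ranking is possible in the gas phase for 303 pairs: in the conductor-like model of toluene the ranking comes out the same in 295, opposite in none, too close to call in 8; that count includes this pair.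

Given a further pair from this class, take the difference as it stands in the gas phase and use that value in the conductor-like model of toluene: eight pairs out of ten stay within 0.6 kcal/mol; of the 303 ranked pairs the ranking survives in 295; the 0.3 kcal/mol of a difference compares with 0.5 kcal/mol for a reaction energy on its own: larger, though not double; the 0.6 kcal/mol reflects how the differences scatter, not how accurate the continuum model is.

In this pair the difference changes by 0.4 kcal/mol, within the rule's 0.6 kcal/mol; and the phenyl member keeps the lower reaction energy from the gas phase to the conductor-like model of toluene.

How often such an estimate holds was counted on some computed cases of the class; for further cases it may hold less often.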